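In the reactant `C[N@@+:7](c1ccc(Br)cc1)([CH2:1][C:9]#[CH:4])[O-:8]`, the positively charged nitrogen N7 carries four groups: a methyl group, a para-bromophenyl group, the negatively charged oxygen O8 and the methylene carbon C1 of a propargyl group. The product is `C[N:7](c1ccc(Br)cc1)[O:8][CH:4]=[C:9]=[CH2:1]`. As drawn, from left to right, this step is a [2,3] shift of propargylamine N-oxides to O-allenyl hydroxylamines. In the reactant, C1 is bonded to N7, to the alkyne carbon C9 and to two hydrogens. C9 bears no hydrogen and stands in a triple bond to the terminal carbon C4, which bears one hydrogen. O8 has N7 as its sole bonding partner. With four different groups, N7 is a stereocentre, and the drawing fixes its configuration. On the product side, C4-O8 is a new bond and C1-N7 is gone. N7 now has three groups and no formal charge, and O8, also without formal charge, links N7 to C4. C9-C1 rises to a double bond. C4-C9, a triple bond in the reactant, is a double bond in the product. C4, C9 and C1 form an allene with C9 at its centre, C1 as its methylene end and C4 as the end that bears O8 and one hydrogen. Reaction energies are differences between the reactant and the product, each at its lowest located minimum; electronic energies in the gas phase are used throughout; the two levels differ in how the energy is computed, not in the structures: the geometries are those of B3LYP-D3(BJ)/def2-SVP. At B3LYP/def2-SVP this step's reaction energy is -29.0 kcal/mol; at B3LYP-D3(BJ)/def2-SVP it is -25.9 kcal/mol, a shift of +3.1 kcal/mol. For this class (36 counted steps), the median shift is +2.6 kcal/mol and eight of ten fall between +0.5 kcal/mol and +3.1 kcal/mol; among those counted, this step lies at the upper end of that span. As to a further step of the class, the reaction energy at B3LYP-D3(BJ)/def2-SVP is estimated as the one at B3LYP/def2-SVP plus 2.6 kcal/mol, give or take 2.1 kcal/mol, that span's farthest reach from its median; it is the shift's spread that the margin measures: how near either level comes to the true value is another matter; a margin of more than half the median (2.1 kcal/mol on 2.6 kcal/mol) leaves the sign of the shift settled in eight cases of ten and its size open between +0.5 kcal/mol and +3.1 kcal/mol: what carries over is which way, not how far. This step by the rule: -29.0 kcal/mol plus 2.6 kcal/mol comes to -26.4 kcal/mol; the calculation at B3LYP-D3(BJ)/def2-SVP has -25.9 kcal/mol; the difference, 0.5 kcal/mol, is inside the margin; taken over unchanged, the value at B3LYP/def2-SVP would lie 3.1 kcal/mol from the one at B3LYP-D3(BJ)/def2-SVP. On the same geometries the more reliable ωB97M-V/def2-TZVP gives this step a reaction energy of -18.6 kcal/mol.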